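Student: In the rearrangement `C/[CH:3]=[C:1](\C)N[NH:2][CH:9]=O>>C[CH:3]([CH:9]=O)[C:1]1(C)N[NH:2]1`, what happens on the way from the open chain to the cyclic product, and how high is the climb?

Start with what the drawing shows. In `C/[CH:3]=[C:1](\C)N[NH:2][CH:9]=O` the carbon C1 carries a methyl group and a nitrogen, and it is double-bonded to C3, which carries a methyl group and a hydrogen. The nitrogen on C1 is joined to a second nitrogen, N2, and N2 bears the formyl carbon C9. In `C[CH:3]([CH:9]=O)[C:1]1(C)N[NH:2]1` the formyl group stands on C3, and N2 is bonded to C1, so C1 and the two nitrogens close a small ring. Read as a list of bonds: C9-C3 forms, N2-C1 forms, and N2-C9 breaks. The bond C1-C3 drops to a single bond. The reacting atoms C3, C1, N2 and C9 make up a ring of four atoms at the saddle point.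

What would one expect from the structures alone? The forecaster reasoned that C3 would push into the formyl carbon as the opening move. It reasoned that this push should leave C1 short of electrons, and that only then would N2 have cause to let go of C9 and add to C1. From this the forecaster expected C9-C3 to develop ahead of N2-C1. It pictured a single saddle point with a second stage behind it, in which the ring would close and the break from C9 would finish. The forecaster judged the product to be unfavourable, since a small ring with two nitrogens would replace two kinds of conjugation. It therefore expected a saddle point that would look like the product. The forecaster thought the tight four-atom array and the lost conjugation should make the barrier very high.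

Now follow the path itself. Two conventions come before any value. On energies, barriers are counted from the minimum at the reactant end of the path; unless something else is named they are given in electronic energy, in the gas phase, at B3LYP-D3(BJ)/def2-SVP. On bonds, by bond order is meant the Wiberg bond order in the IAO basis.

Look at the distance between the formyl carbon and C3, and at the bond that still ties the formyl carbon to N2: at 25% of the stretch of the path in which the bonds change the electronic energy at B3LYP-D3(BJ)/def2-SVP in the gas phase is 34.3 kcal/mol above the minimum at the reactant end of the path, with C9-C3 at 2.72 Å (bond order 0.02), N2-C1 at 2.24 Å (0.02), N2-C9 at 1.46 Å (0.96).

The next place to look is the top of the profile, with the same three bonds in view. There, at 68% of that stretch the energy is 70.8 kcal/mol, with C9-C3 at 1.85 Å (bond order 0.57), N2-C1 at 1.76 Å (0.47), N2-C9 at 1.57 Å (0.78).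

That top is the answer to your second question. The profile has a barrier in electronic energy above the minimum at the reactant end of the path at B3LYP-D3(BJ)/def2-SVP in the gas phase that comes to 70.8 kcal/mol. A single-point energy on the same geometries yields a barrier in electronic energy above the minimum at the reactant end of the path at ωB97M-V/def2-TZVP//B3LYP-D3(BJ)/def2-SVP in the gas phase that comes to 67.0 kcal/mol. Set against the height, the blind forecast of 50.0 kcal/mol for the barrier in electronic energy above the minimum at the reactant end of the path at B3LYP-D3(BJ)/def2-SVP in the gas phase came out 20.8 kcal/mol too low.

Where does the saddle point lie among the bond changes? The blind forecast that the transition state would be late does not hold: judged by how far the bond changes have come, the transition state is central.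

As for the sequence of the two new bonds, the forecast that C9-C3 would change before N2-C1 along the path has the numbers leaning in its favour: the bond orders at the saddle point put C9-C3 ahead, though the lead is not wide enough on every measure for a firm call.

Concerning the overall course of the path, the forecast that the path would run in two stages holds: the path runs in two stages through a single transition state, with no minimum between them.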